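`C/[C:5](C1OCCO1)=[S+:1]\[O-:9].FC(F)(F)[C:7]#[CH:2]>>C[C@@:5]1(C2OCCO2)[S:1][O:9][C:7](C(F)(F)F)=[CH:2]1`

`C/[C:5](c1cccc(C#N)c1)=[S+:1]\[O-:9].FC(F)(F)[C:7]#[CH:2]>>C[C@@:5]1(c2cccc(C#N)c2)[S:1][O:9][C:7](C(F)(F)F)=[CH:2]1`

The two reactions shown share their class: either one, taken from left to right as drawn, is a 1,3-dipolar cycloaddition of a sulfine (a thiocarbonyl oxide) to an alkyne.

One group is swapped between the two drawings: the 1,3-dioxolan-2-yl member has a 1,3-dioxolan-2-yl ring on C5, and the 3-cyanophenyl member has a 3-cyanophenyl ring there. Left-hand side of each: two separate molecules. One is the sulfine, where C5 carries a methyl group and the swapped group and is double-bonded to S1. S1 carries a formal plus charge and is bonded to O9, which carries a formal minus charge. The other is the alkyne, with a trifluoromethyl group on C7 and a hydrogen on C2. Right-hand side of each: one neutral molecule with a five-membered ring of C5, S1, O9, C7 and C2.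

Two bonds are new on the right: C5-C2 and O9-C7. No pair of atoms bonded on the left comes apart. C5-S1 drops to a single bond, and C2-C7, drawn triple on the left, is drawn double in the ring. All of this is the same in both members.

The swapped group sits directly on C5 on both sides, so on an atom whose bonds change: on the sulfine carbon at left, on a ring carbon at right. In the 1,3-dioxolan-2-yl member, C5 is bonded to the carbon between the two ring oxygens. In the 3-cyanophenyl member, it is bonded to a benzene ring carbon, and the cyano group stands further off, meta to that bond.

The level B3LYP-D3(BJ)/def2-SVP and electronic energy are common to the four reaction energies; a difference of 1.0 kcal/mol or less is too close to call; above that, the lower reaction energy is the more negative or less positive one; the structures of reactants and products were optimised once, in the gas phase, and both media use them; one definition serves both members: right-hand side less left-hand side, taken between the separate, relaxed molecules of the two sides.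

In the gas phase the reaction energy of the 1,3-dioxolan-2-yl member is -68.2 kcal/mol and that of the 3-cyanophenyl member -61.3 kcal/mol; the two differ by 6.9 kcal/mol, with the 1,3-dioxolan-2-yl member the lower.

The 1,3-dioxolan-2-yl member has a reaction energy of -65.8 kcal/mol in a conductor-like polarizable continuum model of toluene, the 3-cyanophenyl member one of -59.2 kcal/mol; the two differ by 6.6 kcal/mol, with the 1,3-dioxolan-2-yl member the lower.

The difference, the 3-cyanophenyl member's reaction energy less the 1,3-dioxolan-2-yl member's, is itself a reaction energy: that of a formal exchange, the 3-cyanophenyl member's reaction run forwards and the 1,3-dioxolan-2-yl member's run backwards.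

Between the gas phase and the conductor-like model of toluene the shifts in reaction energy are +2.4 kcal/mol for the 1,3-dioxolan-2-yl member, +2.1 kcal/mol for the 3-cyanophenyl member; with its sign, the difference is +6.9 kcal/mol before and +6.6 kcal/mol after the change, 0.3 kcal/mol apart.

From 461 reactions of this class 566 pairs were formed and counted: a pair's difference changes by a median of 0.3 kcal/mol, against 2.5 kcal/mol for a reaction energy alone, both as sizes; in eight pairs out of ten the change is 0.5 kcal/mol or less; for the 435 pairs that can be ranked in the gas phase, the ranking in the conductor-like model of toluene is the same in 422, reversed in none and too close to call in 13; this pair is part of that count.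

For one more pair from the class, the difference in the gas phase is kept as the estimate in the conductor-like model of toluene, with 0.5 kcal/mol either way covering eight cases out of ten; of the 435 ranked pairs the ranking survives in 422; one reaction energy alone shifts by 2.5 kcal/mol in the median, at least double the 0.3 kcal/mol of a difference; the counts compare one setting with the other and give no verdict on the continuum model.

This pair's own difference changes by 0.3 kcal/mol between the two settings, within the rule's 0.5 kcal/mol; the ranking is the same both times: the 1,3-dioxolan-2-yl member lies lower in the gas phase and in the conductor-like model of toluene.

How often such an estimate holds was counted on some computed cases of the class; for further cases it may hold less often.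

A basis as small as def2-SVP describes oxidised sulfur poorly. On the same geometries the more reliable ωB97M-V/def2-TZVP gives gas-phase reaction energies of -56.9 kcal/mol for the 1,3-dioxolan-2-yl member and -52.2 kcal/mol for the 3-cyanophenyl member.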